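`CO/[CH:4]=[CH:9]/[CH:8]=[CH2:2].C=C[CH:6]=[O:3]>>C=C[C@@H:6]1[CH2:2][CH:8]=[CH:9][C@H:4](OC)[O:3]1`

`C/[CH:4]=[CH:9]/[CH:8]=[CH2:2].C=C[CH:6]=[O:3]>>C=C[C@@H:6]1[CH2:2][CH:8]=[CH:9][C@H:4](C)[O:3]1`

The two reactions shown share their class: either one, taken from left to right as drawn, is a hetero-Diels-Alder reaction of a diene with a heterodienophile.

The methoxy member and the methyl member share one heterodienophile on the left-hand side: an aldehyde whose carbonyl carbon C6, double-bonded to O3, carries a vinyl group. Beside it, each member has a diene, a chain of four carbons running C2, C8, C9, C4, with a double bond at each end of the chain and a methylene end at C2. The right-hand side of each member holds one molecule, built on a ring of six atoms: C6, C2, C8, C9, C4 and O3. This ring has two bonds that the left-hand side lacks. C2-C6 forms between the methylene end and the carbonyl carbon, and C4-O3 forms between the other end of the chain and the carbonyl oxygen. C2-C8 drops to a single bond, C9-C4 drops to a single bond, C6-O3 drops to a single bond, and C8-C9 rises to a double bond. One group differs between the two: the methoxy member carries a methoxy group at C4, the methyl member a methyl group. On the left-hand side this group sits directly on C4, an end of the diene chain. On the right-hand side it sits on that same atom, now the ring carbon bonded to O3 and C9.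

Lower means more negative or less positive, and a lower member is named only where the two differ by more than 1.0 kcal/mol; neither kind of energy has structures of its own: structures and harmonic frequencies are those of B3LYP-D3(BJ)/def2-SVP; the four reaction energies are computed at B3LYP-D3(BJ)/def2-SVP for the gas phase; a reaction energy is, for both members, the difference between the separate, relaxed molecules of the two sides, left-hand side subtracted from right-hand side; each free energy is that of ideal gases at 1 atm and 298.15 K; both reactions join two molecules into one; the entropy lost with the free motion of two molecules enters only the free energy, with a plus sign.

The methoxy member has a reaction energy of -23.5 kcal/mol in electronic energy, the methyl member one of -23.2 kcal/mol; with a difference of 0.3 kcal/mol no lower member is named.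

In free energy, -5.6 kcal/mol is computed as the reaction energy of the methoxy member, -4.5 kcal/mol as that of the methyl member; the methoxy member's reaction energy is the lower of the two, by 1.1 kcal/mol.

The methyl member's reaction energy less the methoxy member's equals the energy of an exchange on paper, in which the methyl member's reaction runs forwards and the methoxy member's backwards.

Between electronic energy and free energy the shifts in reaction energy are +17.9 kcal/mol for the methoxy member, +18.7 kcal/mol for the methyl member; the difference reads +0.3 kcal/mol in electronic energy and +1.1 kcal/mol in free energy and so changes by 0.8 kcal/mol.

In this class, where 479 pairs of 470 reactions are counted, the median sizes are 18.9 kcal/mol for the shift of a reaction energy and 0.3 kcal/mol for the change of a difference; in eight pairs out of ten the change stays at 0.7 kcal/mol or less; ranking is possible in electronic energy for 337 pairs: in free energy the ranking comes out the same in 317, opposite in none, too close to call in 20; this pair was itself counted.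

Given a further pair from this class, take the difference as it stands in electronic energy and use that value in free energy: eight pairs out of ten stay within 0.7 kcal/mol; the lower member stays the lower in 317 of 337 pairs that can be ranked; one reaction energy alone shifts by 18.9 kcal/mol in the median, at least double the 0.3 kcal/mol of a difference; the 0.7 kcal/mol reflects how the differences scatter, not how accurate the harmonic treatment is.

This pair: a change of 0.8 kcal/mol in the difference, outside the 0.7 kcal/mol that covers eight pairs in ten; and a ranking is possible in free energy (the methoxy member lower) but not in electronic energy.

How often such an estimate holds was counted on some computed cases of the class; for further cases it may hold less often.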